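`O=C[C:1](=[CH2:6])[CH2:2][S:9][C:7]#[N:8]>>O=C[C:1]([CH2:6][N:8]=[C:7]=[S:9])=[CH2:2]`

`COC(=O)C[C:1](=[CH2:6])[CH2:2][S:9][C:7]#[N:8]>>COC(=O)C[C:1]([CH2:6][N:8]=[C:7]=[S:9])=[CH2:2]`

The two reactions shown share their class: either one, taken from left to right as drawn, is a [3,3]-sigmatropic rearrangement of an allylic cyanate or thiocyanate to an isocyanate or isothiocyanate.

Both reactions have the same working end, a three-carbon allyl chain of C6, C1 and C2 with a sulfur-bound cyano group at one end of it. On the left-hand side of the formyl member and of the (methoxycarbonyl)methyl member alike, C1 carries a double bond to the terminal methylene C6 and a single bond to the methylene C2. S9 links C2 to C7, and C7 has a triple bond to N8: that is the allylic thiocyanate. The right-hand side is the isothiocyanate, attached through nitrogen to C6. The new bond there is N8-C6, and S9-C2 is gone. C7-S9 rises to a double bond, and so does C2-C1. N8-C7 drops to a double bond, and C1-C6 drops to a single bond. The one group that differs between the two members stands on C1, an atom whose bonds change, on both sides of each reaction. In the formyl member the carbon of the formyl group is bonded directly to C1. In the (methoxycarbonyl)methyl member a methylene carbon is bonded to C1, and that methylene carries the methyl ester.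

Gas phase and electronic energy are common to the four reaction energies; two reaction energies within 1.0 kcal/mol of each other are too close to call; otherwise the more negative one is named as the lower; a reaction energy is, for both members, the difference between the reactant and the product, each at its lowest located minimum, left-hand side subtracted from right-hand side; the same structures, those optimised at B3LYP-D3(BJ)/def2-SVP, are used at both levels.

For the reaction energy at M06-2X/def2-TZVP the calculation returns -3.5 kcal/mol for the formyl member and -6.1 kcal/mol for the (methoxycarbonyl)methyl member, so that the (methoxycarbonyl)methyl member lies 2.6 kcal/mol lower.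

At ωB97M-V/def2-TZVP the formyl member shows a reaction energy of -1.9 kcal/mol, the (methoxycarbonyl)methyl member one of -4.0 kcal/mol: a difference of 2.1 kcal/mol, and the (methoxycarbonyl)methyl member lies lower.

Run the (methoxycarbonyl)methyl member's reaction forwards and the formyl member's backwards, on paper: the energy of that exchange is the (methoxycarbonyl)methyl member's reaction energy less the formyl member's.

The step from M06-2X/def2-TZVP to ωB97M-V/def2-TZVP changes the reaction energy of the formyl member by +1.6 kcal/mol and that of the (methoxycarbonyl)methyl member by +2.1 kcal/mol: the difference goes from -2.6 kcal/mol to -2.1 kcal/mol, a change of 0.5 kcal/mol.

In this class, where 206 pairs of 148 reactions are counted, a pair's difference changes by a median of 0.4 kcal/mol, against 1.7 kcal/mol for a reaction energy alone, both as sizes; in eight pairs out of ten the change is 0.7 kcal/mol or less; of 148 pairs with a lower member at M06-2X/def2-TZVP, that member is still the lower at ωB97M-V/def2-TZVP in 142, the other one in none, and the call is too close in 6; this pair was itself counted.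

Looking ahead to the next pair of this class, the difference at ωB97M-V/def2-TZVP can be put equal to the one at M06-2X/def2-TZVP, a rule that is off by 0.7 kcal/mol or less eight times out of ten; the ranking is kept in 142 of 148 ranked pairs; the 0.4 kcal/mol of a difference compares with 1.7 kcal/mol for a reaction energy on its own: at least double; the accuracy of either level is not what these counts test.

Held against that rule, this pair's difference changes by 0.5 kcal/mol, within the rule's 0.7 kcal/mol; the (methoxycarbonyl)methyl member stays the lower member, at M06-2X/def2-TZVP and at ωB97M-V/def2-TZVP.

How often such an estimate holds was counted on some computed cases of the class; for further cases it may hold less often.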